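Study notes on one step, drawn as `FC(F)[CH2:8][OH:3].FC(F)[C:7](c1ccc(Br)cc1)=[O:1]>>FC(F)[CH:8]=[O:3].FC(F)[C@H:7](c1ccc(Br)cc1)[OH:1]`.

The forecaster thought the groups flanking the reacting atoms looked like near mirror images of one another. As drawn, from left to right, this step is an uncatalysed transfer of two hydrogens from an alcohol to a carbonyl group. Partner A is `[OH:3][CH2:8]C(F)F`, which bears O3, H3, C8 and H8, and partner B is `[O:1]=[C:7](c1ccc(Br)cc1)C(F)F`, which bears O1 and C7.

Reading the drawing, H8-C8 and O3-H3 break, and H8-C7 and H3-O1 form. C8-O3 rises to a double bond and C7-O1 drops to a single bond. C8 and C7 each carry a difluoromethyl group, and C7 also carries the bromophenyl ring.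

Back to the reasoning from the structures. The forecaster reasoned that the difluoromethyl group on C8 would make the hydride harder to release, and that the one on C7 would make the carbonyl more electrophilic. It judged that these two effects should roughly cancel in the energy of the step. The ring on C7 was thought to stabilise the ketone, and the forecaster argued that the secondary alcohol of the product would return a comparable stabilisation. The forecaster concluded that the step should be close to thermoneutral, and that the transition state should therefore be central.

On the height of the barrier, the hydride was expected to be the costly part. The forecaster reasoned that it would have to leave carbon with no metal or base to polarise the carbonyl. It reasoned that two hydrogens bridging at once would force a cramped geometry. It expected the difluoromethyl group on C8 to add to that cost. The forecaster pictured H3 shared between O3 and O1. It expected H3-O1 and O3-H3 to reach nearly equal lengths.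

Now the energies. Unless something else is named, an energy here is an electronic energy at ωB97M-V/def2-TZVP on geometries from B3LYP-D3(BJ)/def2-SVP in the gas phase and a barrier is counted from the complex of the two partners. The step as a whole carries a reaction energy that comes to 10.0 kcal/mol between the minima at the two ends of the path, in electronic energy at ωB97M-V/def2-TZVP//B3LYP-D3(BJ)/def2-SVP in the gas phase. At this level and between these minima, the step is more uphill than the forecaster's guess of close to thermoneutral. For the climb itself, keeping the structures of the saddle point and of the minima on both sides as B3LYP-D3(BJ)/def2-SVP gave them, the barrier in electronic energy above the complex of the two partners in the gas phase is 34.4 kcal/mol at B3LYP-D3(BJ)/def2-SVP, 40.4 kcal/mol at B3LYP/6-31G(d), 37.4 kcal/mol at B3LYP-D3(BJ)/6-31G(d), 31.6 kcal/mol at PBE0-D3(BJ)/def2-SVP and 40.0 kcal/mol at ωB97M-V/def2-TZVP. The blind forecast of 39.0 kcal/mol for the barrier in electronic energy above the complex of the two partners at ωB97M-V/def2-TZVP//B3LYP-D3(BJ)/def2-SVP in the gas phase came out 1.0 kcal/mol too low, which counts as a hit.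

Where does the cost of reaching the saddle point sit? The electronic distortion energy of partner A at B3LYP-D3(BJ)/def2-SVP in the gas phase, 57.8 kcal/mol, is larger than that of partner B, 15.4 kcal/mol. Against that stands an electronic interaction energy of -49.9 kcal/mol between the two distorted partners at the transition state at B3LYP-D3(BJ)/def2-SVP in the gas phase. On the orbital side of the same picture, the gap from the HOMO of partner B to the LUMO of partner A at B3LYP-D3(BJ)/def2-SVP, 8.6 eV, is larger than the gap from the HOMO of partner A to the LUMO of partner B at B3LYP-D3(BJ)/def2-SVP, 5.5 eV.

Next, the atoms in motion, one oxygen at a time. Charges are IAO charges and bond orders are Wiberg bond orders in the IAO basis, at B3LYP-D3(BJ)/def2-SVP.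

On the receiving oxygen, the product end has an H3-O1 distance of 0.97 Å at the product end of the path, and the optimised saddle point has an H3-O1 distance of 1.13 Å at the transition state. The forecast of 1.20 Å for H3-O1 came out 0.07 Å too long, which counts as a hit.

Over at O3, the path begins with an O3-H3 distance of 0.98 Å at the reactant end of the path and passes through an O3-H3 distance of 1.26 Å at the transition state. The forecast of 1.20 Å for O3-H3 came out 0.06 Å too short, which counts as a hit.

H8 is the other travelling atom, and the saddle point has an H8-C8 distance of 1.33 Å and an H8-C7 distance of 1.36 Å. Its two carbons are worth a look as well, each beside its own starting value. C8 has a charge of -0.06 e on C8 at the reactant end of the path beside a charge of 0.10 e on C8 at the transition state. C7 has a charge of 0.34 e on C7 at the reactant end of the path beside a charge of 0.23 e on C7 at the transition state.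

Last question for these notes: where on the path does the saddle point stand? Taking the oxygen side, H3-O1 stands at 58% of its change in bond order, and O3-H3 stands at 56% of its change in bond order. At the transition state, H3-O1 and O3-H3 are about equally far along. On the carbon side, H8-C8 stands at 50% of its change in bond order at the transition state, and H8-C7 stands at 47% of its change in bond order. H8-C8 and H8-C7 are about equally far along at the transition state. The path runs in one stage, and along the path H3-O1 and H8-C7 change together. Over all four, the four forming and breaking bonds have made 53% of their change in bond order on average at the transition state, with a synchronicity of 0.95 at the transition state. The blind forecast that the transition state would be central holds: the transition state is central.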